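On seeing the structures, the forecaster thought of a fragmentation in which several bonds would change in a single event. Let us put the reactant on the board, `CN(N)[C:3](=O)/[CH:4]=[CH:9]\[O:7]N`, and beside it the two products, `CN(N)[C:3](=O)[O:7]N` and `[CH:9]#[CH:4]`. Reading the drawings: C3 is the carbonyl carbon and is bonded to C4. C4 is joined by a double bond to C9, and C9 carries O7. In the products C3 is bonded to O7 and the two carbons stand alone as an alkyne. So C3-O7 forms, C3-C4 breaks, C9-O7 breaks, and the four reacting atoms make up a ring of four at the saddle point.

Now the reasoning from the structures alone. The forecaster reasoned that the cis arrangement would hold O7 near C3, so that a lone pair on the oxygen could reach the carbonyl carbon with ease. It reasoned that the carbonyl carbon should be electrophilic enough to accept that oxygen. The forecaster argued that the in-plane lone pairs would let the bonding change avoid a true four-electron cycle, and that this should bring the barrier below that of a plain four-centre shift. The forecaster held that expelling the alkyne and cutting a carbon-carbon bond next to a carbonyl would still be costly, and its guess for the barrier rested on that balance.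

On geometry, the forecaster expected both breaking bonds to be stretched and the new bond to be partly made. It reasoned that the carbon-carbon bond should be the longer of the two. The forecaster thought the carbon-oxygen bond would be stretched less, since it assumed that bond to be weaker and to be helped by the developing triple bond. The forecaster judged that breaking and forming would be advanced to a like degree with the alkyne only partly developed, and it concluded that the transition state should be central.

We turn to the saddle point itself, where the calculation gives 1.65 Å for C3-O7 and 2.20 Å for C3-C4 and 1.77 Å for C9-O7 at the transition state. For what follows, by bond order is meant the Wiberg bond order in the IAO basis, by charge the IAO charge, at B3LYP-D3(BJ)/def2-SVP on the data set's geometries. How far has each bond come? In these terms C3-O7 has made 60% of its change in bond order at the transition state, C3-C4 has made 72% of its change in bond order, and C9-O7 has made 56% of its change in bond order. Over the set, the three forming and breaking bonds have made 62% of their change in bond order on average. For the two carbons that leave as the alkyne, the calculation gives C9-C4 with a bond order of 2.30.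

How high does all this sit? A word on conventions: the level is B3LYP-D3/TZVP in the gas phase and the energies are given in electronic energy, unless something else is named; a barrier is counted from the reactant as the data set optimised it on its own. The energies are the RGD1 data set's own, at B3LYP-D3/TZVP; the set assigned the saddle point to this reaction with a trained classifier and reports no path followed from it at a DFT level; bond orders and charges are ours, at B3LYP-D3(BJ)/def2-SVP on the data set's geometries. The calculation gives a barrier of 82.0 kcal/mol in electronic energy at B3LYP-D3/TZVP in the gas phase (above the reactant as the data set optimised it on its own). For the two sides set against each other it gives a reaction energy of 32.1 kcal/mol in electronic energy at B3LYP-D3/TZVP in the gas phase (between the molecules of the two sides, each as the data set optimised it on its own). For the back reaction it gives a reverse barrier of 49.9 kcal/mol in electronic energy at B3LYP-D3/TZVP in the gas phase (above the separate products, each as the data set optimised it on its own).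

Now we go through the guesses item by item. On the carbon-carbon bond: the blind forecast of 2.05 Å for C3-C4 at the transition state came out 0.15 Å too short, which counts as a hit. On the carbon-oxygen bond: the forecast of 1.75 Å for C9-O7 came out 0.02 Å too short, which counts as a hit. On the look of the saddle point: the blind forecast that the transition state would be central does not hold: this is a late transition state. On the height: the blind forecast of 36.0 kcal/mol for the barrier in electronic energy at B3LYP-D3/TZVP in the gas phase (above the reactant as the data set optimised it on its own) came out 46.0 kcal/mol too low.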